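`CCC[C@@:2]1(C)[CH2:3][C:1](=O)[O:7]1>>CCC[C:2](C)=[CH2:3].O=[C:1]=[O:7]`

`C[C@:2]1(c2ccc([N+](=O)[O-])cc2)[CH2:3][C:1](=O)[O:7]1>>C[C:2](c1ccc([N+](=O)[O-])cc1)=[CH2:3].O=[C:1]=[O:7]`

Taken from left to right as drawn, each of the two reactions is a loss of carbon dioxide from a beta-lactone ([2+2] cycloreversion to an alkene).

In the propyl member and in the 4-nitrophenyl member, the left-hand side is one molecule built on the same four-membered ring, with C1, C3, C2 and O7 as its atoms in that order around the ring. C1 is a carbonyl carbon, bonded to an exocyclic oxygen and to the ring atoms O7 and C3. C3 is a methylene carbon between C1 and C2. O7 links C1 to C2, and C2 also carries a methyl group and the group that varies. The right-hand side of each member holds two molecules: an alkene containing C2 and C3, and carbon dioxide, made of C1, O7 and the exocyclic oxygen. The ring bonds C3-C1 and C2-O7 are lost. C3-C2 rises to a double bond, and O7-C1 rises to a double bond. C2, a stereocentre as drawn on the left-hand side, is an alkene carbon on the right-hand side.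

The one group changed is the group on C2: propyl in the propyl member, 4-nitrophenyl in the 4-nitrophenyl member. On both sides of each reaction it stands directly on C2, an atom whose bonds change. The propyl group is attached through the methylene end of its three-carbon chain. The 4-nitrophenyl group is attached through a carbon of its benzene ring, and its nitro group stands on the ring carbon opposite, on no atom whose bonds change and next to none.

What is compared throughout is the reaction energy at B3LYP-D3(BJ)/def2-SVP in the gas phase; structures are not part of the comparison: reactants and products are those of B3LYP-D3(BJ)/def2-SVP, and so are the harmonic frequencies; a difference of 1.0 kcal/mol or less is too close to call; above that, the lower reaction energy is the more negative or less positive one; either member's reaction energy is a difference between the separate, relaxed molecules of the two sides: right-hand side less left-hand side; each free energy is that of ideal gases at 1 atm and 298.15 K; one molecule ends as two in both reactions: translation and rotation are gained at the cost of vibration, a gain of entropy that the free energy counts and the electronic energy does not. The propyl member's reaction energy in electronic energy amounts to -6.1 kcal/mol, the 4-nitrophenyl member's to -9.4 kcal/mol: a difference of 3.3 kcal/mol, and the 4-nitrophenyl member lies lower. In free energy, -20.1 kcal/mol is computed as the reaction energy of the propyl member, -22.7 kcal/mol as that of the 4-nitrophenyl member: a difference of 2.6 kcal/mol, and the 4-nitrophenyl member lies lower. The difference, the 4-nitrophenyl member's reaction energy less the propyl member's, is what a formal exchange would cost or give: the 4-nitrophenyl member's reaction forwards together with the propyl member's backwards. The shifts from electronic energy to free energy are -14.0 kcal/mol (the propyl member) and -13.3 kcal/mol (the 4-nitrophenyl member); with its sign, the difference is -3.3 kcal/mol before and -2.6 kcal/mol after the change, 0.7 kcal/mol apart. For 196 counted pairs from 106 reactions of the class, 0.4 kcal/mol is the median size of a difference's change, 13.7 kcal/mol that of a reaction energy's shift; in eight pairs out of ten the change is 0.7 kcal/mol or less; a lower member is named in electronic energy in 140 pairs; in free energy that member stays lower in 133, gives way in none, and the call is too close in 7; this pair is one of the pairs counted for the class. For one more pair from the class, no correction is applied: the difference in electronic energy is taken over in free energy, and eight times out of ten that misses by 0.7 kcal/mol or less; in 133 of the 140 ranked pairs the lower member stays the same; a difference changes by 0.4 kcal/mol in the median, a reaction energy on its own shifts by 13.7 kcal/mol: at least twice as much; agreement between the two settings is counted; the accuracy of the harmonic treatment is a separate matter. This pair: a change of 0.7 kcal/mol in the difference, within the 0.7 kcal/mol that covers eight pairs in ten; the 4-nitrophenyl member stays the lower member, in electronic energy and in free energy.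

How often such an estimate holds was counted on some computed cases of the class; for further cases it may hold less often.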